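How high is the barrier when the ring in this molecule gives up its resting shape? Here is the drawing: `[C:2]1([C@@H:4]([NH:6]C(=O)C[C@@H]2C(NC=CN2S(c2ccc(cc2)C)(=O)=O)=O)[CH2:7][CH2:1][N:5]([CH2:3]c2ccccc2)[CH2:10]1)([CH3:8])[CH3:9]`. No bond forms or breaks: this is a piperidine ring moving out of its chair. The ring runs C7-C1-N5-C10-C2-C4 and closes back from C4 to C7, and those atoms make up the moving part. N5 holds a benzyl group through C3. C2 is a quaternary carbon carrying the methyl groups C8 and C9. C4 stands beside it and bears the amide nitrogen N6. Beyond that amide, a methylene joins the carbonyl to another ring, which holds a lactam and a nitrogen capped by a tolylsulfonyl group. That whole arm hangs from the piperidine at C4, next to the quaternary carbon. Behind both energies and geometries stands OrbMol v2, which is a neural network potential. The drawing leaves the directions of these groups open: in the starting chair, which methyl on C2 points along the ring's axis, and where do the benzyl group and the amide arm sit? The chair is the one in which C3 on N5 is equatorial, C8 on C2 is axial, C9 on C2 is equatorial and N6 on C4 is equatorial. A chair with an axial group need not be the lower of the ring's two chairs. What shape does the ring reach at the end of the step? The two minima are a chair and a twist-boat. Does N5 change its shape along the way? In the chair the total of the bond angles around N5 is about 335°, at the top of the barrier 342°, in the twist-boat about 340°. Does the ring as a whole pucker more deeply? The total pucker of the ring moves from 0.58 Å through 0.59 Å at the top of the barrier to 0.75 Å. The calculation behind these shapes deserves a word. The potential stands in for ωB97M-V/def2-TZVPD. With the shapes settled, the energies remain. The measure is gas-phase electronic energy, from the first minimum, unless noted. The ring makes a climb of 12.4 kcal/mol in electronic energy to the saddle point, and the full step carries a barrier of 12.4 kcal/mol in free energy at 298 K, low modes treated after Grimme. The barrier comes from one initial conformer. The end lies 9.1 kcal/mol above the start in electronic energy. The free energy of the step at 298 K comes to 9.3 kcal/mol. The twist-boat needs 3.3 kcal/mol in electronic energy for the reverse step. The other chair lies beyond this step and was not computed.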